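The reactant `C[C@@:8](OC(F)(F)F)([CH2:6][CH:2]=[CH2:7])[CH:5]=[CH2:3]` is a chain of six reacting carbon atoms with a double bond at each end. C8 is the fully substituted carbon: it bears a methyl group, a trifluoromethoxy group, the methylene carbon C6 and the vinyl carbon C5. C5 is doubly bonded to the terminal methylene C3. On the other arm, C6 is linked to C2, and C2 is doubly bonded to the terminal methylene C7. In the product `C/[C:8](OC(F)(F)F)=[CH:5]/[CH2:3][CH2:7][CH:2]=[CH2:6]` the two terminal methylenes are joined and the connection between the two inner positions is gone. Read off the drawings, C7-C3 forms and C6-C8 breaks. C8-C5 rises to a double bond and C2-C6 rises to a double bond, while C5-C3 drops to a single bond and C7-C2 drops to a single bond. The methyl and trifluoromethoxy groups end up on an alkene carbon. At the transition state the reacting atoms form a ring of six atoms in the chair shape.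

From the structures alone, the forecaster reasoned that the fully substituted C8 would be relieved by giving up one of its four partners. It thought that the oxygen on C8 should support the emerging double bond to C5, and that the trifluoromethyl group would temper this support. The forecaster concluded that both effects should loosen C6-C8 before C7-C3 closes. It expected the transition state to come early, since the new bond would still be incomplete there. The forecaster argued that the oxygen substituent should bring the barrier down relative to an unsubstituted chain of this kind. It expected a single transition state and no intermediate on the way.

To follow the reaction along its path, two conventions are needed: what follows is electronic energy at B3LYP-D3(BJ)/def2-SVP in the gas phase wherever nothing else is named, with each barrier counted from the minimum at the reactant end of the path, and the bond orders are of Wiberg's kind, in the IAO basis. On the ascent the things to look at are the distance between the two terminal methylenes and the state of the bond at C8: at 25% of the stretch of the path in which the bonds change the electronic energy at B3LYP-D3(BJ)/def2-SVP in the gas phase is 21.5 kcal/mol above the minimum at the reactant end of the path, with C7-C3 at 2.34 Å (bond order 0.16), C6-C8 at 1.79 Å (0.79). The next question is where the top of the profile lies within the stretch. On that matter, the blind forecast that the transition state would be early does not hold: judged by how far the bond changes have come, the transition state is central. The summit itself is a barrier in electronic energy above the minimum at the reactant end of the path at B3LYP-D3(BJ)/def2-SVP in the gas phase that comes to 31.2 kcal/mol. A single-point energy on the same geometry gives a barrier in electronic energy above the minimum at the reactant end of the path at ωB97M-V/def2-TZVP//B3LYP-D3(BJ)/def2-SVP in the gas phase that comes to 37.2 kcal/mol. For the height of the climb, the blind forecast of 30.0 kcal/mol for the barrier in electronic energy above the minimum at the reactant end of the path at B3LYP-D3(BJ)/def2-SVP in the gas phase came out 1.2 kcal/mol too low, which counts as a hit.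

Beyond the summit, the same two distances are the ones to watch, now near the product end of the stretch: at 97% of the stretch of the path in which the bonds change the electronic energy at B3LYP-D3(BJ)/def2-SVP in the gas phase is 10.3 kcal/mol above the minimum at the reactant end of the path, with C7-C3 at 1.61 Å (bond order 0.93), C6-C8 at 2.52 Å (0.06). What remains is how the path is divided and how the two bond changes are arranged along it. The blind forecast that the path would run in one stage holds: the path runs in one stage. Regarding the sequence of the two sigma bonds, the forecast that C6-C8 would change before C7-C3 along the path stays open: the calculation does not settle it.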